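`N#Cc1cc(S(=O)(=O)Nc2ncns2)ccc1[O:9][c:8]1ccc(Cl)[cH:2][c:10]1-[c:4]1[n:5]([CH:3]2CNC2)nc[cH:6]1`

The bond C10-C4 is the part that moves; it joins a benzene ring to a five-membered pyrazole ring.

`N#Cc1cc(S(=O)(=O)Nc2ncns2)ccc1[O:9][c:8]1ccc(Cl)[cH:2][c:10]1-[c:4]1[n:5]([CH:3]2CNC2)nc[cH:6]1`

What happens here is a biaryl-type turn through the plane. Around C10-C4, C8 bears an ether oxygen, C2 bears a hydrogen, N5 bears a branched alkyl carbon and C6 bears a hydrogen. The branched carbon on N5 belongs to a four-membered azetidine ring, and H3 is the hydrogen on that carbon. Chlorine sits on the ring carbon bonded to C2. Beyond O9 lies a second benzene ring, which carries a nitrile and a sulfonamide whose nitrogen is bonded to a five-membered ring containing sulfur and nitrogen atoms. At the top of the barrier C8 faces C6 and C2 faces N5. Only this passage was computed, not the one that brings C8 past N5.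

The forecast, made from the drawing alone, took this flat form as the milder of the possible flat forms, with the bulky O9 pointing toward the small H6 and the plain H2 pointing toward N5. It judged H2 against the azetidine carbon and H3 to be the worse contact, much like an ortho hydrogen pressing on a branched alkyl group, as N5 holds its substituent in the ring plane, although the azetidine can rotate until H3 points toward H2 and its ring carbons spread to either side. O9 against H6 seemed mild, perhaps even weakly attractive as a hydrogen-to-oxygen contact, though still compressed at the flat point. The five-membered ring splays its outward bonds, which the forecaster took to relieve both contacts compared with a true biphenyl carrying ortho groups on both sides, and flattening regains conjugation between the rings, offsetting a little of the strain. Against that, the twisted minimum probably gains from the phenoxy ring lying near the pyrazole face, a stabilisation lost on flattening, while bond-angle bending should absorb much of the remaining strain. The forecaster therefore settled on a moderate barrier. It also pictured a clearly twisted start, with the azetidine and the ether oxygen flanking the bond on opposite sides.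

Energies are electronic, for the gas phase, and a barrier counts from the starting minimum. The neural network potential OrbMol v2 was trained to reproduce ωB97M-V/def2-TZVPD; only one starting conformer was followed. The calculation gives a 13.0 kcal/mol barrier and a return barrier of 11.5 kcal/mol. The end lies 1.5 kcal/mol above the start. The guess for the barrier, 7.0 kcal/mol, lay 6.0 kcal/mol too low. In the starting form the twist about C10-C4 is about 55°, at the top of the barrier 9°, in the final form about 70°. For the twist at the start the guess was 58°, about 3° too wide. The torsion angle C8-C10-C4-N5 measures 172° at the top of the barrier. O9···H6 at 2.33 Å is the closest contact on its side at the top of the barrier. H2···H3 at 1.96 Å is the closest contact on its side at the top of the barrier. C10-C4 moves from 1.47 Å through 1.48 Å at the top of the barrier to 1.48 Å. The angle C2-C10-C4 is 121° in the starting form, 122° at the top of the barrier and 121° in the final form.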